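`C[Si](C)(C)[C:5]1=[CH:2][C@H:1]([SiH3:7])[CH:9]=[CH:3]1`

The bonds to make and to break, Si7-C9 and Si7-C1, both stand in this reaction: `C[Si](C)(C)[C:5]1=[CH:2][C@H:1]([SiH3:7])[CH:9]=[CH:3]1>>C[Si](C)(C)[C:5]1=[CH:3][C@@H:9]([SiH3:7])[CH:1]=[CH:2]1`. The step drawn here, read from left to right, is a [1,5]-sigmatropic shift of a silyl group around a cyclopentadiene ring.

What do you have on the left? You have a five-membered carbon ring; walk round it in the order C1, C2, C5, C3, C9 and you are back at C1. C5 carries a trimethylsilyl group and is joined to C2 by a double bond. C9 and C3 share the other double bond of the ring, and the single bond C3-C5 links the two double bonds. C2, C3 and C9 each bear one hydrogen. C1 is the one ring carbon with no double bond: it bears one hydrogen and the silyl group, whose silicon is Si7. As drawn, C1 is a stereocentre.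

Which bonds change at silicon? Si7-C1 breaks and Si7-C9 forms: Si7 passes from C1 to its ring neighbour C9. And what happens in the ring? C1-C2 rises to a double bond and C3-C5 rises to a double bond, while C9-C3 and C5-C2 each drop to a single bond. All five ring carbons stay joined in the same order, and the trimethylsilyl group stays on C5. What is new in the product, `C[Si](C)(C)[C:5]1=[CH:3][C@@H:9]([SiH3:7])[CH:1]=[CH:2]1`? C9 is now the ring carbon with no double bond and the stereocentre, bearing Si7 and one hydrogen, and C1 bears one hydrogen.

Electronic energies in the gas phase, barriers from the reactant at its lowest located minimum; both levels on geometries from B3LYP-D3(BJ)/def2-SVP. The barrier of this step: 11.6 kcal/mol at M06-2X/def2-TZVP; 12.8 kcal/mol at ωB97M-V/def2-TZVP; the move, +1.2 kcal/mol. Over 212 steps of the class, computed alike, that change has a median of +1.0 kcal/mol; its middle eight tenths run from +0.7 kcal/mol to +1.1 kcal/mol: this step lies over the upper end of that span. A next step of this class computed alike: its barrier at M06-2X/def2-TZVP plus the class's median, give or take 0.3 kcal/mol, is what to expect at ωB97M-V/def2-TZVP: it held in eight of ten or more of these steps. For this step too the sum came within the allowance: 12.6 kcal/mol, 0.2 kcal/mol from its barrier at ωB97M-V/def2-TZVP.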